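`C[Si](C)(C)[C:6](=[O:2])[CH:3]=[C:5]=[O:8].C[C:1]#[CH:9]>>C[Si](C)(C)[c:6]1[o:2][cH:9][c:1](C)[c:5](=[O:8])[cH:3]1`

`C[Si](C)(C)[C:6](=[O:2])[CH:3]=[C:5]=[O:8].CO[C:1]#[CH:9]>>CO[c:1]1[c:5](=[O:8])[cH:3][c:6]([Si](C)(C)C)[o:2][cH:9]1`

The two reactions drawn here belong to one class: read from left to right, each is a [4+2] cycloaddition of an alpha-oxoketene with an alkyne to a 4H-pyran-4-one.

The single change between the two structures is the group on C1 of the alkyne: a methyl group in the methyl member, and a methoxy group, attached through its oxygen, in the methoxy member. The alkyne is propyne in the methyl member and methoxyethyne in the methoxy member, and its terminal carbon C9 carries a hydrogen. The other partner is the same molecule in each reaction: a ketene whose carbon C3 carries one hydrogen and is joined to C6, the carbon of a ketone group. C6 bears a trimethylsilyl group and its oxygen is O2, while the ketene carbon C5 is doubly bonded to C3 and to O8. In both members the four atoms O2, C6, C3 and C5 meet the two alkyne carbons. Two bonds form, O2-C9 and C5-C1, and none breaks. C6-C3 rises to a double bond, O2-C6 and C3-C5 each drop to a single bond, and the triple bond C9-C1 becomes a double bond. The changed group sits directly on C1, a reacting atom that gains the new bond to C5. Each product is a six-membered ring of five carbon atoms and one oxygen atom, with a ring ketone group.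

Which barrier is the lower is said only for gaps over 1.0 kcal/mol; the barriers are given at B3LYP-D3(BJ)/def2-SVP, in the gas phase, all of them; both members' barriers are counted from the separated molecules; the geometries come from B3LYP-D3(BJ)/def2-SVP for both kinds of energy, the harmonic frequencies from the same level; the free energies are for 298.15 K, each molecule taken as an ideal gas at 1 atm; from two separated molecules a barrier in free energy also counts the free motion that is lost when the two move as one at the saddle point, which the electronic energy leaves out.

In electronic energy the calculation gives 15.8 kcal/mol for the methyl member and 16.6 kcal/mol for the methoxy member; the gap, 0.8 kcal/mol, is too close to call.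

The methyl member's barrier stands at 28.3 kcal/mol and the methoxy member's at 29.9 kcal/mol in free energy; the gap is 1.6 kcal/mol, and the lower barrier is the methyl member's.

Between electronic energy and free energy the two barriers move by +12.5 kcal/mol (the methyl member) and +13.3 kcal/mol (the methoxy member); the gap between the two, counted as the methoxy member's barrier less the methyl member's, changes from +0.8 kcal/mol to +1.6 kcal/mol, by 0.8 kcal/mol.

Among 299 counted pairs that 216 reactions of the class form, 12.7 kcal/mol is the median size of a barrier's move and 0.5 kcal/mol that of a gap's; eight of ten gaps move by 0.8 kcal/mol or less; the order that is called in electronic energy, in 196 pairs, stands in free energy in 170, is turned round in none and is too close to call in 26; this pair is one of those counted.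

Turning to a further pair of the class, take the gap in electronic energy as the estimate of the gap in free energy, usually to within 0.8 kcal/mol; against a gap's 0.5 kcal/mol, a barrier's own median move is 12.7 kcal/mol: twice as much or more; the 0.8 kcal/mol comes from the spread of the gaps' moves and says nothing of the error of the harmonic treatment.

This pair's gap moves by 0.8 kcal/mol, within the allowance of 0.8 kcal/mol; the order of the two is too close to call in electronic energy and called in free energy, with the methyl member the lower.

How often such an estimate holds was counted on some computed cases of the class; for further cases it may hold less often.

With the geometries unchanged, a better level, ωB97M-V/def2-TZVP, gives electronic barriers of 24.1 kcal/mol for the methyl member and 24.7 kcal/mol for the methoxy member.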